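Student: How far does the barrier of this step differ from one level of theory to the next?

Tutor: Two bonds have to be made in `c1coc([C:3](/[CH:1]=[CH:5]/CCC[CH:6]=[CH2:4])=[CH2:9])n1>>c1coc([C:3]2=[CH:1][C@H:5]3CCC[C@H:6]3[CH2:4][CH2:9]2)n1`: C5-C6 and C9-C4. None has to break. C5-C1 drops to a single bond, C3-C9 drops to a single bond, C6-C4 drops to a single bond, and C1-C3 rises to a double bond. C3 carries the oxazole ring, and a chain of three methylene groups links C5 to C6. As drawn, from left to right, this step is an intramolecular Diels-Alder reaction. At the saddle point the ring fusion is cis. That saddle point and the minima on both sides were optimised at B3LYP-D3(BJ)/def2-SVP, and every other level is a single point on those geometries. Two questions are open. What does each other level do to the barrier? And how high is the barrier at each of them?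

Barriers are counted from the reactant at its lowest located minimum; unless something else is named they are given in electronic energy, in the gas phase, at B3LYP-D3(BJ)/def2-SVP. Take B3LYP/6-31G(d) first. In electronic energy in the gas phase, the change from B3LYP-D3(BJ)/def2-SVP to B3LYP/6-31G(d)//B3LYP-D3(BJ)/def2-SVP raises the barrier, counted from the reactant at its lowest located minimum, by 4.8 kcal/mol. Now keep the functional and its dispersion term and change the basis set. In electronic energy in the gas phase, the change from B3LYP-D3(BJ)/def2-SVP to B3LYP-D3(BJ)/def2-TZVP//B3LYP-D3(BJ)/def2-SVP raises the barrier, counted from the reactant at its lowest located minimum, by 2.0 kcal/mol. A different functional comes in next, on that same basis set. In electronic energy in the gas phase, the change from B3LYP-D3(BJ)/def2-SVP to PBE0-D3(BJ)/def2-TZVP//B3LYP-D3(BJ)/def2-SVP lowers the barrier, counted from the reactant at its lowest located minimum, by 1.1 kcal/mol. The last level returns to the basis set of the geometry and brings in a third functional. In electronic energy in the gas phase, the change from B3LYP-D3(BJ)/def2-SVP to ωB97X-D/def2-SVP//B3LYP-D3(BJ)/def2-SVP raises the barrier, counted from the reactant at its lowest located minimum, by 3.9 kcal/mol.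

That leaves the barriers themselves. Set side by side, the barrier in electronic energy above the reactant at its lowest located minimum in the gas phase, always with the saddle point and the minima on both sides as optimised at B3LYP-D3(BJ)/def2-SVP, comes to 18.3 kcal/mol at B3LYP-D3(BJ)/def2-SVP, 23.1 kcal/mol at B3LYP/6-31G(d), 20.2 kcal/mol at B3LYP-D3(BJ)/def2-TZVP, 17.2 kcal/mol at PBE0-D3(BJ)/def2-TZVP and 22.1 kcal/mol at ωB97X-D/def2-SVP.

Now the reaction energies, with the level of the geometry first and the others in the same order. The calculation arrives at a -39.0 kcal/mol reaction energy in electronic energy between the separate, relaxed molecules of the two sides at B3LYP-D3(BJ)/def2-SVP in the gas phase. Then comes a -35.9 kcal/mol reaction energy in electronic energy between the separate, relaxed molecules of the two sides at B3LYP/6-31G(d)//B3LYP-D3(BJ)/def2-SVP in the gas phase. Beside it stands a -33.7 kcal/mol reaction energy in electronic energy between the separate, relaxed molecules of the two sides at B3LYP-D3(BJ)/def2-TZVP//B3LYP-D3(BJ)/def2-SVP in the gas phase. Next comes a -45.4 kcal/mol reaction energy in electronic energy between the separate, relaxed molecules of the two sides at PBE0-D3(BJ)/def2-TZVP//B3LYP-D3(BJ)/def2-SVP in the gas phase. The last entry is a -47.2 kcal/mol reaction energy in electronic energy between the separate, relaxed molecules of the two sides at ωB97X-D/def2-SVP//B3LYP-D3(BJ)/def2-SVP in the gas phase.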